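What can be read off the drawn structures before any number is asked for? The first partner, `FC(F)(F)[C:6]([CH:2]=[CH2:4])=[O:5]`, has a carbonyl group, C6 and O5, with a trifluoromethyl group on C6 and a vinyl group, C2 and C4, on its other side. The second partner, `CCO[CH:7]=[CH2:1]`, is a vinyl ether: the ethoxy group sits on C7, and C1 is the unsubstituted methylene end. In the product `CCO[C@H:7]1[CH2:4][CH:2]=[C:6](C(F)(F)F)[O:5][CH2:1]1` the two are joined into a ring of six atoms that contains O5. Two bonds form: C4-C7 is a new bond, and O5-C1 is a new bond. Inside the ring, C2-C6 rises to a double bond. C4-C2, C6-O5 and C7-C1 each drop to a single bond. At the transition state the reacting atoms form a ring of six atoms, and the arrangement is endo.

What would one expect from this alone? The forecaster reasoned that the ethoxy group pushes electron density toward C1 and that the trifluoromethyl group leaves the other partner short of electrons. It thought that the two new bonds join atoms of unlike character, so their timing should differ. The forecaster judged C4 to be the softest and most electrophilic carbon, so C4-C7 was expected to change before O5-C1. The forecaster pictured no separate intermediate, so the path should run in one stage. With both partners tuned toward each other the barrier should come out small, and the transition state was expected to be early.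

What has to be fixed before a number can mean anything? For what follows, energies are given in electronic energy at B3LYP-D3(BJ)/def2-SVP in the gas phase, unless something else is named, and a barrier is counted from the complex of the two partners. Also, bond orders are Wiberg bond orders in the IAO basis.

Where do the four atoms of the two new bonds stand on the way up? The calculation finds that 26% into the stretch of the path in which the bonds change, the electronic energy at B3LYP-D3(BJ)/def2-SVP in the gas phase stands at 19.4 kcal/mol above the complex of the two partners; C4-C7 is 2.29 Å long (bond order 0.19), O5-C1 is 2.28 Å long (0.13).

How high is the top? The path passes over a barrier of 25.2 kcal/mol in electronic energy above the complex of the two partners at B3LYP-D3(BJ)/def2-SVP in the gas phase. A single-point energy on the same geometry yields a barrier of 30.2 kcal/mol in electronic energy above the complex of the two partners at ωB97M-V/def2-TZVP//B3LYP-D3(BJ)/def2-SVP in the gas phase. Against this height, the blind forecast of 14.0 kcal/mol for the barrier in electronic energy above the complex of the two partners at B3LYP-D3(BJ)/def2-SVP in the gas phase lies 11.2 kcal/mol under the calculated value.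

And where on the path does that top lie? The transition state comes at 48% of the stretch of the path in which the bonds change. On its position, the blind forecast that the transition state would be early does not hold: judged by how far the bond changes have come, the transition state is central.

What remains to be looked at beyond the top is again the two new bonds and the energy. On the product side, 73% into the stretch of the path in which the bonds change, the electronic energy at B3LYP-D3(BJ)/def2-SVP in the gas phase stands at 13.1 kcal/mol above the complex of the two partners; C4-C7 is 1.73 Å long (bond order 0.83), O5-C1 is 1.87 Å long (0.67).

Is there any second hump or resting place along the way? The blind forecast that the path would run in one stage holds: the path has a single stage.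

Now the sequence of the two new bonds. C4-C7 reaches half of its change at 50% of the stretch of the path in which the bonds change, and O5-C1 reaches half of its change at 57% of that stretch. The blind forecast that C4-C7 would change before O5-C1 along the path has the numbers leaning its way: they put C4-C7 ahead, though not by enough on every measure for a firm call.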